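Begin with what the forecaster had in front of it: the structures, the bonds that change, the level, the medium and the question. It saw no number from the calculation, so everything it said had to come from the drawing. You are in the same position now, so let us start from that drawing. Here is the step as drawn: `C[C:4]#[N+:9][CH2-:3].c1ccc(S[CH:7]=[CH2:8])cc1>>C[C:4]1=[N:9][CH2:3][C@H:7](Sc2ccccc2)[CH2:8]1`.

The step drawn here, read from left to right, is a 1,3-dipolar cycloaddition of a nitrile ylide to an alkene.

Partner A is `[CH2-:3][N+:9]#[C:4]C`, which bears C3, C4 and N9, and partner B is `[CH2:8]=[CH:7]Sc1ccccc1`, which bears C7 and C8.

Take a moment to read the labels. In partner A, N9 stands between C3, a methylene end, and C4, which bears a methyl group. In partner B, C7 carries the phenylthio group, and C8 is the bare methylene end of the double bond. Two bonds form, C4-C8 and C3-C7. C8-C7 drops to a single bond, and C4-N9 drops from a triple to a double bond. The product holds a five-membered ring with one nitrogen in it.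

What can you reason out from this alone? The forecaster judged this dipole to be very reactive, with its frontier orbitals sitting high. It reasoned that sulfur would donate into the double bond and lift the filled orbital of the alkene. It reasoned that the strongest pairing would join that filled orbital to the empty orbital of the dipole, and it pictured that empty orbital concentrated on C4. The forecaster expected C4-C8 to be the shorter forming bond at the transition state, with C3-C7 the longer one. With so reactive a dipole and an alkene moderately activated by sulfur, the transition state should come early, with little ring closure. The barrier above the complex should stay small, and the forecaster guessed a figure for it and a length for each forming bond.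

Now open the calculation. Its saddle point has a single imaginary frequency of 233i cm-1. What moves in that mode? Of the stretching of the two forming bonds in the imaginary mode, C4-C8 makes up 47%.

How long is the bond growing at C4? The optimised structure has C4-C8 measuring 2.37 Å at the transition state.

The forecast of 2.20 Å for C4-C8 came out 0.17 Å too short.

Now look across to the bond growing at C7, where you find C3-C7 measuring 2.64 Å.

The forecast of 2.45 Å for C3-C7 came out 0.19 Å too short.

For scale, the path closes with C4-C8 measuring 1.52 Å at the product end of the path and C3-C7 measuring 1.55 Å.

Lengths alone leave you asking how far the bonding has come, and for that you need a second measure. Before we use it, a word on the definitions: the charges are IAO charges and the bond orders are of Wiberg's kind, in the IAO basis, at B3LYP-D3(BJ)/def2-SVP. The saddle point shows C4-C8 with a bond order of 0.25 at the transition state and C3-C7 with a bond order of 0.19. Beside them stand C8-C7 with a bond order of 1.70 and C3-N9 with a bond order of 1.48. On average the two forming bonds stand at 22% of their change in bond order.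

The blind forecast that the transition state would be early holds: this is an early transition state.

Which way does charge run between the partners? Partner A has given up 0.17 e of charge at the transition state, and partner B has taken up 0.17 e of charge at the transition state. Take C4 as one atom to watch: the path opens with C4 with a charge of -0.06 e at the reactant end of the path, and the saddle point has C4 with a charge of 0.06 e at the transition state. At C7, the path opens with C7 with a charge of -0.25 e at the reactant end of the path, and the saddle point has C7 with a charge of -0.30 e at the transition state. Turn to the frontier orbitals of the separate partners: the gap from the HOMO of partner B to the LUMO of partner A at B3LYP-D3(BJ)/def2-SVP, 5.7 eV, is larger than the gap from the HOMO of partner A to the LUMO of partner B at B3LYP-D3(BJ)/def2-SVP, 4.7 eV. At this level, the forecaster's guess that the strongest pairing would join the filled orbital of the alkene to the empty orbital of the dipole does not hold.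

What remains is the energy, and you need its terms before any figure. Here the level is ωB97M-V/def2-TZVP//B3LYP-D3(BJ)/def2-SVP in the gas phase, energies are told in electronic energy and a barrier is measured from the complex of the two partners, save where something else is named.

What does each partner pay to take up its shape at the saddle point? Partner A carries an electronic distortion energy of partner A of 7.8 kcal/mol at B3LYP-D3(BJ)/def2-SVP in the gas phase. Partner B carries an electronic distortion energy of partner B of 5.6 kcal/mol at B3LYP-D3(BJ)/def2-SVP in the gas phase. Against these stands an electronic interaction energy of -12.6 kcal/mol between the two distorted partners at the transition state at B3LYP-D3(BJ)/def2-SVP in the gas phase.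

Where does the path end? The calculation arrives at a -74.2 kcal/mol reaction energy at ωB97M-V/def2-TZVP//B3LYP-D3(BJ)/def2-SVP in the gas phase, in electronic energy, between the minima at the two ends of the path.

And how high is the climb itself? The computed answer is a barrier of 7.6 kcal/mol at ωB97M-V/def2-TZVP//B3LYP-D3(BJ)/def2-SVP in the gas phase, in electronic energy, above the complex of the two partners.

The blind forecast of 8.0 kcal/mol for the barrier in electronic energy above the complex of the two partners at ωB97M-V/def2-TZVP//B3LYP-D3(BJ)/def2-SVP in the gas phase came out 0.4 kcal/mol too high, which counts as a hit.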